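Start with what is on the page. The reaction as drawn is `Fc1c(F)c(F)c([C:5]([CH:9]=[C:3]=[O:1])=[O:8])c(F)c1F.CO[C:2]#[CH:10]>>CO[c:2]1[o:8][c:5](-c2c(F)c(F)c(F)c(F)c2F)[cH:9][c:3](=[O:1])[cH:10]1`. The alkyne carries a methoxy group on C2 and a bare hydrogen on C10. Across from it, O8 is the carbonyl oxygen on C5, C5 is joined to C9, and C9 is joined to the ketene carbon C3, which still holds O1. O8-C2 forms and C3-C10 forms, so the two alkyne carbons get tied to both ends of that chain and a ring closes.

The one change is the group on C5. Here it is pentafluorophenyl, and in the second reaction it is cyclopropyl, as in `[O:1]=[C:3]=[CH:9][C:5](=[O:8])C1CC1`. The alkyne stays the same. C5 gains no new bond, but it is joined directly to O8, which does.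

One would expect the rate to depend on how electron-poor the chain from O8 to C3 is. The forecaster reasoned that a cyclopropyl group would feed electrons into the carbonyl and on through C9 to C3. It thought O8 would then be less willing to bond to C2, which is probably mistaken, since O8 is the nucleophile in forming that bond and extra electron density should make it more willing. The forecaster argued that the five fluorines would pull electrons out of the whole chain by induction. That pull should leave C3 more open to attack and, on the same probably mistaken view of O8, make that oxygen a better end for the new bond to C2. The forecaster expected the pentafluorophenyl member to have the lower barrier. It guessed the size of the gap as well.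

Barriers are counted from the complex of the two partners; unless something else is named they are given in electronic energy, in the gas phase, at ωB97M-V/def2-TZVP//B3LYP-D3(BJ)/def2-SVP. The blind forecast that the pentafluorophenyl member would have the lower barrier holds: the barrier in electronic energy above the complex of the two partners at ωB97M-V/def2-TZVP//B3LYP-D3(BJ)/def2-SVP in the gas phase for the cyclopropyl member, 16.3 kcal/mol, is higher than that for the pentafluorophenyl member, 14.3 kcal/mol. For the size of the gap, the blind forecast of 2.0 kcal/mol for the gap by which the pentafluorophenyl member would lie below the other, both barriers taken in electronic energy above the complex of the two partners at ωB97M-V/def2-TZVP//B3LYP-D3(BJ)/def2-SVP in the gas phase, came out exactly right, which counts as a hit.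

In the calculation, the barrier in electronic energy above the complex of the two partners at ωB97M-V/def2-TZVP//B3LYP-D3(BJ)/def2-SVP in the gas phase of the cyclopropyl member lies 2.0 kcal/mol above that of the pentafluorophenyl member. A second pair of barriers comes from the method used for the geometries. The calculation shows a 10.0 kcal/mol barrier in electronic energy above the complex of the two partners at B3LYP-D3(BJ)/def2-SVP in the gas phase for the pentafluorophenyl member. Next to it stands an 11.0 kcal/mol barrier in electronic energy above the complex of the two partners at B3LYP-D3(BJ)/def2-SVP in the gas phase for the cyclopropyl member.

Now the two transition states. Bond orders are Wiberg bond orders in the IAO basis and charges are IAO charges, at B3LYP-D3(BJ)/def2-SVP. The transition state is early in both members. The group on C5 stands next to O8. The next bond to ask about is O8-C2, and then C3-C10. At the transition state of the pentafluorophenyl member, C3-C10 is further along than O8-C2, and C3-C10 is further along than O8-C2 at the transition state of the cyclopropyl member. From the bonds, the eye moves on to the atoms. The two members are about the same in the share of its change in bond order that O8-C2 has made, the share of its change in bond order that C3-C10 has made, the charge on C3, the charge on C2 and the charge on C10, all at the transition state. For the end of the step, the reaction energy in electronic energy between the minima at the two ends of the path at ωB97M-V/def2-TZVP//B3LYP-D3(BJ)/def2-SVP in the gas phase for the pentafluorophenyl member, -63.5 kcal/mol, is lower than that for the cyclopropyl member, -61.2 kcal/mol.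

That leaves O8, the atom beside the changed group. Here the charge on O8 at the transition state of the pentafluorophenyl member, -0.47 e, is more positive than that at the transition state of the cyclopropyl member, -0.52 e. Does the charge on O8 at the transition state go along with the barrier here?

In this pair the lower barrier in electronic energy above the complex of the two partners at ωB97M-V/def2-TZVP//B3LYP-D3(BJ)/def2-SVP in the gas phase goes with the less negative charge on O8 at the transition state.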